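The forecaster's first thought went to the ring in this drawing: `C[C:3]1=[C:2](c2ccco2)[O:7][C:10](=[O:8])[C:4]1=[O:5]>>C[C:3]([C:2](c1ccco1)=[O:7])=[C:4]=[O:5].[C-:10]#[O+:8]`.

The step drawn here, read from left to right, is a loss of carbon monoxide from a furan-2,3-dione to an alpha-oxoketene.

What do the structures show? The reactant has a five-membered ring. C2 bears the furyl group and C3 bears the methyl group. O7 links C2 to C10, C10 carries O8, and C4 carries O5 and links C10 to C3. Across the arrow O7-C10 and C10-C4 break, and C10 leaves with O8 as carbon monoxide. O7-C2 rises to a double bond, C4-C3 rises to a double bond, C10-O8 rises to a triple bond, and C3-C2 drops to a single bond.

How should the stretching divide between the two breaking bonds? The forecaster reasoned that C10-C4 would be the weaker bond because it joined two carbonyl carbons. It expected the carbonyl at C4 and the double bond between C2 and C3 to take up the developing electron density as a ketene began to form. The forecaster concluded that C10-C4 would be close to gone at the saddle point. It expected O7-C10 to stretch only moderately because lone-pair donation from O7 should stabilize this ester-type bond.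

How high should the climb be? The forecaster argued that two sigma bonds would have to break with little bond formation in return. It expected conjugation from the furyl group and mild donation from the methyl group to ease the cost only somewhat. The forecaster guessed a barrier from these two considerations.

Where on the path should the saddle point lie? The forecaster assumed that carbon monoxide loss would be driven largely by entropy. It judged the electronic change to be small as well. The forecaster concluded that the transition state should be central.

Energies come next. Unless something else is named, an energy here is a free energy (low modes after Grimme, 1 M) at ωB97M-V/def2-TZVP on geometries from B3LYP-D3(BJ)/def2-SVP in the gas phase, and a barrier is counted from the minimum at the reactant end of the path. For this step the calculation arrives at a barrier in free energy (low modes after Grimme, 1 M) above the minimum at the reactant end of the path at ωB97M-V/def2-TZVP//B3LYP-D3(BJ)/def2-SVP in the gas phase that comes to 29.7 kcal/mol. The blind forecast of 31.0 kcal/mol for the barrier in free energy (low modes after Grimme, 1 M) above the minimum at the reactant end of the path at ωB97M-V/def2-TZVP//B3LYP-D3(BJ)/def2-SVP in the gas phase came out 1.3 kcal/mol too high, which counts as a hit. The step as a whole comes to a reaction energy of 11.0 kcal/mol in free energy (low modes after Grimme, 1 M) between the minima at the two ends of the path at ωB97M-V/def2-TZVP//B3LYP-D3(BJ)/def2-SVP in the gas phase.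

Now the carbon-oxygen bond that breaks. The computed ring has O7-C10 measuring 1.39 Å at the reactant end of the path, and then O7-C10 measuring 2.13 Å at the transition state. The forecast of 1.72 Å for O7-C10 came out 0.41 Å too short.

The carbon-carbon bond that breaks is the second question. Its record along the path runs from C10-C4 measuring 1.55 Å at the reactant end of the path to C10-C4 measuring 2.19 Å at the transition state. The forecast of 2.05 Å for C10-C4 came out 0.14 Å too short, which counts as a hit.

What motion carries the molecule over the saddle point? The transition state has a single imaginary frequency of 201i cm-1. Of the stretching of the two breaking bonds in the imaginary mode, C10-C4 makes up 65%.

How does the electron distribution look at that point? The charges are IAO charges and the bond orders are of Wiberg's kind, in the IAO basis, at B3LYP-D3(BJ)/def2-SVP. The two breaking bonds show a bond order of 0.21 for O7-C10 at the transition state and a bond order of 0.28 for C10-C4. Among the bonds of the open chain the calculation has a bond order of 1.56 for O7-C2, a bond order of 1.46 for C4-C3 and a bond order of 1.16 for C3-C2. The departing carbon C10 carries 0.47 e on C10 at the reactant end of the path, and then 0.24 e on C10 at the transition state.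

The last question is the position of the saddle point on the path. The path has a single stage. O7-C10 stands at 80% of its change in bond order at the transition state, and C10-C4 stands at 69% of its change in bond order. The two breaking bonds have made 74% of their change in bond order on average, beside a synchronicity of 0.92 at the transition state. The blind forecast that the transition state would be central does not hold: the saddle point is late.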